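In the reactant `C[C:3](C)([O:2]N)[C:7]([NH2:6])=O` the carbon C3 carries two methyl groups, the oxygen O2 of an aminooxy group and the carbonyl carbon C7 of a primary amide, whose nitrogen is N6. In the product `C[C:3](C)([NH2:6])[C:7](=O)[O:2]N` the same carbon carries the two methyl groups, the amino nitrogen N6 and C7, while O2 sits on C7 as part of an aminooxy ester. The link between C3 and C7 is drawn the same on both sides. Setting the two drawings side by side gives four changes. C3-N6 forms. C7-O2 forms. C3-O2 breaks. C7-N6 breaks. The four reacting atoms C3, O2, C7 and N6 make up a ring of four atoms at the transition state, and the whole exchange stays within one molecule.

From the structures alone, a forecaster expected a costly exchange, because orbital overlap in a four-membered arrangement should be poor and two strong bonds would have to loosen while the new ones are weak. The forecaster reasoned that attack of N6 on the fully substituted C3 would be difficult, and it thought that O2 would be only a moderate leaving group. The forecaster judged the carbonyl carbon C7 to be electrophilic, so the bond from C7 to O2 should develop further than the bond from C3 to N6. It therefore expected a rather short contact between C7 and O2 and a long one between C3 and N6 at the saddle point. The barrier was expected to be high, with some relief expected from the carbonyl group's readiness to take up the incoming oxygen.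

What does the ring look like at the saddle point? The optimised geometry has lengths of 2.23 Å for C3-N6 and 1.57 Å for C7-O2 and 2.37 Å for C3-O2 and 1.47 Å for C7-N6 at the transition state. On the forming bond at C3: the forecast of 2.05 Å for C3-N6 came out 0.18 Å too short. On the forming bond at C7: the forecast of 1.75 Å for C7-O2 came out 0.18 Å too long.

Distances alone do not tell what share of its change each bond has made, and for that a definition is needed: the bond orders are of Wiberg's kind, in the IAO basis and the charges are IAO charges, at B3LYP-D3(BJ)/def2-SVP on the data set's geometries. For the two forming bonds the analysis says that the bond order of C3-N6 at the transition state, 0.28, is smaller than that of C7-O2, 0.69. For the two breaking bonds it says that the bond order of C3-O2 at the transition state, 0.12, is smaller than that of C7-N6, 0.88. Expressed as shares of the change between reactant and product, C3-O2 stands at 88% of its change in bond order at the transition state, and C7-O2 stands at 63% of its change in bond order. For the two bonds to nitrogen, C7-N6 stands at 30% of its change in bond order, and C3-N6 stands at 27% of its change in bond order. On the two forming bonds: the blind forecast that C7-O2 would be further along than C3-N6 at the transition state holds: C7-O2 is further along than C3-N6 at the transition state. The oxygen O2 can be asked about in the same way, and here at the transition state, C3-O2 is further along than C7-O2. How is charge spread over the ring? The calculation gives 0.25 e on C3 at the transition state and -0.39 e on O2, and beside them 0.48 e on C7 and -0.53 e on N6. Over the whole ring, on average the four forming and breaking bonds stand at 52% of their change in bond order, and this is a central transition state.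

The height of the saddle point is the remaining question. For what follows, energies are given in electronic energy at B3LYP-D3/TZVP in the gas phase, unless something else is named, and a barrier is counted from the reactant as the data set optimised it on its own. The energies are the RGD1 data set's own, at B3LYP-D3/TZVP; the set assigned the saddle point to this reaction with a trained classifier and reports no path followed from it at a DFT level; bond orders and charges are ours, at B3LYP-D3(BJ)/def2-SVP on the data set's geometries. The calculation gives a 72.3 kcal/mol barrier in electronic energy at B3LYP-D3/TZVP in the gas phase (above the reactant as the data set optimised it on its own). On this height: the blind forecast of 42.0 kcal/mol for the barrier in electronic energy at B3LYP-D3/TZVP in the gas phase (above the reactant as the data set optimised it on its own) came out 30.3 kcal/mol too low. The comparison of the two sides comes out as a 3.6 kcal/mol reaction energy in electronic energy at B3LYP-D3/TZVP in the gas phase (between the molecules of the two sides, each as the data set optimised it on its own). For the back reaction the calculation gives a 68.6 kcal/mol reverse barrier in electronic energy at B3LYP-D3/TZVP in the gas phase (above the product as the data set optimised it on its own).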